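Look first at what hangs on the carbons that must react. In `CS/[CH:6]=[CH:7]/[C:5](C)=[CH2:8]` a methylthio group sits on C6, a methyl group sits on C5, and C8 is a bare methylene end, with C7 a plain carbon between C5 and C6. In `CCOC(=O)[C:4]#[CH:9]` the ethyl ester sits on C4, and C9 is the alkyne end, carrying only a hydrogen. The step as drawn is `CS/[CH:6]=[CH:7]/[C:5](C)=[CH2:8].CCOC(=O)[C:4]#[CH:9]>>CCOC(=O)[C:4]1=[CH:9][C@H:6](SC)[CH:7]=[C:5](C)[CH2:8]1`.

Two bonds form. C8-C4 joins the methylene end to the carbon bearing the ester, and C6-C9 joins the carbon bearing sulfur to the alkyne end. In the drawn product C5-C7 rises to a double bond, C8-C5 and C7-C6 each drop to a single bond, and C4-C9 is drawn as a double bond. These atoms now make up a six-membered ring, with the sulfur group on C6 and the ester on C4.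

The step drawn here, read from left to right, is a Diels-Alder reaction with an alkyne as the dienophile. Turning an acyl group about its bond to the alkyne carbon can give more than one saddle point, and only one of them is given here, so its barrier is not shown to be the lowest; in a check of twelve reactions of ester and ketone alkynes (b3lyp-d3bj with def2-svp, three starts each, one group turned) two or three were found, the next about as high as the lowest on ten.

A chemist reading this wants two things. How high is the barrier for this one saddle point, and how far apart do different levels put it? The saddle point and the minima on both sides were optimised at B3LYP-D3(BJ)/def2-SVP, and the other two levels are single points on those structures. At the saddle point, the reacting atoms form a ring of six atoms. The setting, unless another is named: electronic energy, B3LYP-D3(BJ)/def2-SVP, the gas phase, with a barrier measured from the separated molecules.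

Start with the swap of basis set: going from B3LYP-D3(BJ)/def2-SVP to B3LYP-D3(BJ)/6-31G(d)//B3LYP-D3(BJ)/def2-SVP, in electronic energy in the gas phase, moves the barrier, counted from the separated molecules, by 0.6 kcal/mol: the two values count as about the same. The second swap replaces functional and basis set in one go: going from B3LYP-D3(BJ)/def2-SVP to ωB97X-D/6-311+G(d,p)//B3LYP-D3(BJ)/def2-SVP, in electronic energy in the gas phase, raises the barrier, counted from the separated molecules, by 6.2 kcal/mol.

Now for the barriers themselves: keeping the structures of the saddle point and of the minima on both sides as B3LYP-D3(BJ)/def2-SVP gave them, the barrier in electronic energy above the separated molecules in the gas phase is 11.9 kcal/mol at B3LYP-D3(BJ)/def2-SVP, 11.3 kcal/mol at B3LYP-D3(BJ)/6-31G(d) and 18.1 kcal/mol at ωB97X-D/6-311+G(d,p).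

What does the whole step release once the product has relaxed? The calculation has a -75.5 kcal/mol reaction energy in electronic energy between the separate, relaxed molecules of the two sides at B3LYP-D3(BJ)/def2-SVP in the gas phase. Beside it stands a -76.0 kcal/mol reaction energy in electronic energy between the separate, relaxed molecules of the two sides at B3LYP-D3(BJ)/6-31G(d)//B3LYP-D3(BJ)/def2-SVP in the gas phase. The third value is a -74.3 kcal/mol reaction energy in electronic energy between the separate, relaxed molecules of the two sides at ωB97X-D/6-311+G(d,p)//B3LYP-D3(BJ)/def2-SVP in the gas phase.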